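What can be read off the drawings before anything is computed? One bridged lactone, `O=[C:6]1[O:8][C@H:1]2[CH:11]=[C:2](C(F)(F)F)[C@@H:3]1[CH:9]=[C:4]2C(F)(F)F`, carries a trifluoromethyl group on C2 and another on C4. The other, `CO[C:4]1=[CH:9][C@@H:3]2[C:6](=O)[O:8][C@H:1]1[CH:11]=[C:2]2C(F)(F)F`, keeps the trifluoromethyl group on C2 and has a methoxy group on C4. The reaction as drawn for the first is `O=[C:6]1[C@@H:3]2[C:2](C(F)(F)F)=[CH:11][C@H:1]([O:8]1)[C:4](C(F)(F)F)=[CH:9]2>>O=[C:6]=[O:8].FC(F)(F)[c:2]1[cH:3][cH:9][c:4](C(F)(F)F)[cH:1][cH:11]1`. C3-C6 breaks and C1-O8 breaks, carbon dioxide leaves and a benzene ring remains.

Where does the one change sit? C4 is bonded directly to C1, the carbon that loses O8. The varied group therefore stands next to a reacting atom, while the trifluoromethyl group on C2 stands next to C3, the carbon that loses C6.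

What should such a group do? The forecaster reasoned that C1-O8 would loosen with positive character building on C1. It argued that a methoxy group on C4 would push electron density into the double bond between C4 and C9 and soften that cost, but this last point is probably mistaken, since the donation goes to C9 and does little for positive character on C1. It reasoned that a trifluoromethyl group on C4 would withdraw electron density and resist the positive character. The forecaster concluded that the methoxy member would have the lower barrier, and that the gap would be moderate.

The level is ωB97M-V/def2-TZVP//B3LYP-D3(BJ)/def2-SVP in the gas phase and the energies are given in electronic energy, unless something else is named; a barrier is counted from the reactant at its lowest located minimum. The blind forecast that the methoxy member would have the lower barrier does not hold: the barrier in electronic energy above the reactant at its lowest located minimum at ωB97M-V/def2-TZVP//B3LYP-D3(BJ)/def2-SVP in the gas phase for the trifluoromethyl member, 21.1 kcal/mol, is lower than that for the methoxy member, 23.0 kcal/mol. On the size of the gap, the blind forecast of 2.0 kcal/mol for the gap by which the methoxy member would lie below the other, both barriers taken in electronic energy above the reactant at its lowest located minimum at ωB97M-V/def2-TZVP//B3LYP-D3(BJ)/def2-SVP in the gas phase, came out 3.9 kcal/mol too large. What, then, does the exchange of the group on C4 do to the barrier? The barrier in electronic energy above the reactant at its lowest located minimum at ωB97M-V/def2-TZVP//B3LYP-D3(BJ)/def2-SVP in the gas phase of the methoxy member lies 1.9 kcal/mol above that of the trifluoromethyl member.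

Each transition state now has to be looked at, bond by bond. C1 stands beside the varied group, and the bond to ask about is C1-O8. The calculation has C1-O8 at 1.90 Å at the transition state of the trifluoromethyl member, against C1-O8 at 1.93 Å at the transition state of the methoxy member. The other breaking bond is C3-C6, beside the trifluoromethyl group that both members share. There the optimised structures have C3-C6 at 1.79 Å at the transition state of the trifluoromethyl member, against C3-C6 at 1.76 Å at the transition state of the methoxy member.

How far has each bond come in bond order? By bond order is meant the Wiberg bond order in the IAO basis, at B3LYP-D3(BJ)/def2-SVP. The mean share of their change in bond order that the two breaking bonds have made at the transition state of the trifluoromethyl member, 41%, and that at the transition state of the methoxy member, 40%, are about the same. Which of the two bonds is further along within each member? At the transition state of the trifluoromethyl member, C3-C6 is less advanced than C1-O8, and at the transition state of the methoxy member, C3-C6 is less advanced than C1-O8. How evenly do the two bonds change? The synchronicity at the transition state of the methoxy member, 0.74, is smaller than that at the transition state of the trifluoromethyl member, 0.81. Where on the path does each saddle point stand? The transition state of the trifluoromethyl member is central, while the transition state of the methoxy member is early.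

And where does the step end? The reaction energy in electronic energy between the separate, relaxed molecules of the two sides at ωB97M-V/def2-TZVP//B3LYP-D3(BJ)/def2-SVP in the gas phase for the methoxy member, -43.9 kcal/mol, is higher than that for the trifluoromethyl member, -45.0 kcal/mol. One check remains, at the level of the geometry itself: the barrier in electronic energy above the reactant at its lowest located minimum at B3LYP-D3(BJ)/def2-SVP in the gas phase for the methoxy member, 17.6 kcal/mol, is higher than that for the trifluoromethyl member, 16.1 kcal/mol.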